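Seeing `c1ccc([C:5]#[N+:4][S-:6])cc1.Fc1c(F)c(F)c([C:8]#[CH:3])c(F)c1F>>Fc1c(F)c(F)c(-[c:8]2[s:6][n:4][c:5](-c3ccccc3)[cH:3]2)c(F)c1F`, the forecaster thought of a reactive dipole meeting an activated alkyne. Before we follow that thought, read the drawing with me. What do you have on the left? A linear chain: a phenyl ring on C5, a triple bond from C5 to N4, and S6 at the end, with the formal plus charge on N4 and the formal minus charge on S6. On the right you have a terminal alkyne: C3 carries the hydrogen, and C8 carries a ring with five fluorine atoms. And in the product? You find a new five-membered ring made of three carbons, one nitrogen and one sulfur, with the two aryl rings still attached. Which bonds must form to get there? C5-C3 forms, and S6-C8 forms.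

The step drawn here, read from left to right, is a 1,3-dipolar cycloaddition of a nitrile sulfide to an alkyne. Partner A is `[S-:6][N+:4]#[C:5]c1ccccc1`, which bears N4, C5 and S6, and partner B is `[CH:3]#[C:8]c1c(F)c(F)c(F)c(F)c1F`, which bears C3 and C8.

Now back to the forecaster. How long should the new bonds be at the transition state? It expected C5-C3 to be short at that point, a link favored by orbital coefficients. It expected S6-C8 to be the longer of the two, with a large sulfur atom reaching toward the substituted carbon. And how far along should the transition state be? The forecaster concluded that a reactive dipole and an activated partner should give an early transition state. What about the height of the barrier? The forecaster reasoned that two molecules joining into one should pay an entropic cost on top of the electronic barrier. The free-energy barrier was thought to be that electronic barrier plus the cost.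

You have the whole forecast now, so let us open the calculation, one question at a time. You need its terms before anything else. Energies are given in free energy (low modes after Grimme, 1 atm) at ωB97M-V/def2-TZVP//B3LYP-D3(BJ)/def2-SVP in the gas phase and a barrier is counted from the separated molecules, unless something else is named. By bond order is meant the Wiberg bond order in the IAO basis, by charge the IAO charge, at B3LYP-D3(BJ)/def2-SVP.

What does the path look like from end to end? The path runs in one stage. How much energy does the whole step hand back? Across the whole step you have a reaction energy that comes to -68.1 kcal/mol between the separate, relaxed molecules of the two sides, in free energy (low modes after Grimme, 1 atm) at ωB97M-V/def2-TZVP//B3LYP-D3(BJ)/def2-SVP in the gas phase.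

Which pairing of filled and empty orbitals lies closer in energy? The gap from the HOMO of partner A to the LUMO of partner B at B3LYP-D3(BJ)/def2-SVP, 3.9 eV, is smaller than the gap from the HOMO of partner B to the LUMO of partner A at B3LYP-D3(BJ)/def2-SVP, 5.2 eV. How much charge moves between the partners on the way up? Partner A has given up 0.07 e of charge at the transition state, and partner B has taken up 0.07 e of charge at the transition state. Look at the sulfur end in particular: S6 starts with a charge of -0.12 e on S6 at the reactant end of the path, and then you find a charge of 0.03 e on S6 at the transition state.

What does it cost to pull each partner into its new shape? The electronic distortion energy of partner B at B3LYP-D3(BJ)/def2-SVP in the gas phase, 6.7 kcal/mol, is smaller than that of partner A, 12.0 kcal/mol. Set beside those costs you have an electronic interaction energy of -13.0 kcal/mol between the two distorted partners at the transition state at B3LYP-D3(BJ)/def2-SVP in the gas phase.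

So how high is the pass? Begin with the plain electronic picture, where the calculation gives a barrier that comes to 5.8 kcal/mol above the separated molecules, in electronic energy at B3LYP-D3(BJ)/def2-SVP in the gas phase. What does a continuum medium do to that number? Take two of the models in turn. Going from the gas phase to the SMD (solvation model based on density) continuum model of toluene at B3LYP-D3(BJ)/def2-SVP, in electronic energy, raises the barrier, counted from the separated molecules, by 2.1 kcal/mol. Going from the gas phase to the SMD (solvation model based on density) continuum model of acetonitrile at B3LYP-D3(BJ)/def2-SVP, in electronic energy, raises the barrier, counted from the separated molecules, by 2.7 kcal/mol.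

And the free energy? Level after level on the same structures (the saddle point and the minima on both sides, from B3LYP-D3(BJ)/def2-SVP), the barrier in free energy (low modes after Grimme, 1 atm) above the separated molecules in the gas phase reads 18.9 kcal/mol at B3LYP-D3(BJ)/def2-SVP, 19.1 kcal/mol at B3LYP-D3(BJ)/6-31G(d), 24.4 kcal/mol at M06-2X/6-311+G(d,p), 25.4 kcal/mol at ωB97X-D/def2-TZVP and 23.6 kcal/mol at ωB97M-V/def2-TZVP. The blind forecast of 23.0 kcal/mol for the barrier in free energy (low modes after Grimme, 1 atm) above the separated molecules at ωB97M-V/def2-TZVP//B3LYP-D3(BJ)/def2-SVP in the gas phase turned out 0.6 kcal/mol too low, which counts as a hit.

Now the geometry, one new bond at a time. Start on the carbon side, and for scale take a C5-C3 distance of 1.43 Å at the product end of the path. The calculation then gives a C5-C3 distance of 2.22 Å at the transition state. The forecast of 2.25 Å for C5-C3 turned out 0.03 Å too long, which counts as a hit.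

Turn to the sulfur side, and for scale take an S6-C8 distance of 1.75 Å at the product end of the path. Next comes an S6-C8 distance of 2.89 Å at the transition state. The forecast of 2.62 Å for S6-C8 turned out 0.27 Å too short.

One question remains: how far have the bonds come at the saddle point? The old multiple bonds show a bond order of 2.14 for C5-N4 and a bond order of 2.56 for C3-C8. For the new bonds, C5-C3 has made 21% of its change in bond order, and S6-C8 has made 15% of its change in bond order. On average the two forming bonds stand at 18% of their change in bond order, with a synchronicity of 0.83 at the transition state. The blind forecast that the transition state would be early holds: the saddle point is early.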